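How high is the barrier for this step? Let us put it on the board, a chlorophenyl pyridine aldehyde and a ruthenium complex: `Clc1ccccc1-c1ncccc1[CH:3]=[O:5].[RuH:6]<-1<-2<-3<-4<-56(<-[NH:1](CC[O]6)C)<-[cH]6[cH]5[cH]1[cH]4[cH]3[cH]26>>Clc1ccccc1-c1ncccc1[CH2:3][OH:5].[Ru:6]<-1<-2<-3<-4<-56([O]CC[N:1]6C)<-[cH]6[cH]1[cH]2[cH]3[cH]5[cH]46`. The step is the reduction of a carbonyl group by a ruthenium hydride and the amine bound beside it. An arrow marks a ligand atom that lends electrons to the metal, and neighbouring carbons with arrows are held side-on as one unit. OrbMol v2 (a neural network potential) provided geometries and energies. The ligands of Ru6 at the start include benzene and an amino alkoxide. We read H6 on Ru6, and H1 on N1, which also carries a methyl group. In the organic partner, C3 is the aldehyde carbon, doubly bonded to O5 and attached to the pyridine ring next to the biaryl link; the pyridine nitrogen sits on the other side of that link, and the chlorine sits on the phenyl ring beside it. The two drawn molecules form one complex at the start and at the end. The atoms to watch on the board are H6 and H1. This is a single step of the cycle, from a complex treated as formed. By the drawing, C3-H6 and O5-H1 form while Ru6-H6 and N1-H1 break.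

The forecaster was given the structures, the type of step, the method and a remark on the start, and no number. The forecaster pictured a concerted, outer-sphere delivery, with H6 passing from the metal to C3 while H1 passed from N1 to O5, and it held that the aldehyde stayed off the metal throughout. It took the start for a hydrogen-bonded encounter complex with O5 already held by the acidic N1-H1, and reasoned that no capture cost entered the barrier. It judged the aldehyde carbon unhindered and made more electrophilic by the electron-poor pyridine ring, and the hydride electron-rich from the feeding of the neutral arene and the anionic alkoxide, and it expected a low barrier. It allowed that the aryl group might gain a little attractive stacking with the benzene ring, perhaps offset by crowding from the ortho-substituted biaryl. It expected an early to central saddle point for the hydride, with Ru6-H6 stretched only modestly and C3-H6 still long, and it reasoned that the proton lagged slightly, completing as O5 grew more basic. For the energy change it weighed the favourable reduction of an aldehyde against the cost of an unsaturated metal amide, stabilised by nitrogen lone-pair donation and by the alcohol's hydrogen bond to the alkoxide oxygen or N1. It judged that these terms nearly cancelled and left the step slightly downhill.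

Now we put the forecast aside and read the calculation. OrbMol v2 was fitted to ωB97M-V/def2-TZVPD, and a small network taught at this level on similar steps corrected the electronic energies. Electronic energies hold no zero-point energy, and a hydrogen moves in this step. Energies are gas-phase electronic energy, counted from the starting form. The step has to clear an activation barrier of 10.6 kcal/mol. The start is one located arrangement of the partners, in one conformer, which need not be the lowest. The forecast of 7.0 kcal/mol for the barrier proved 3.6 kcal/mol too low. Where does the step finish? Counted from the start, the final form is 4.5 kcal/mol lower, which leaves 15.1 kcal/mol for the reverse step. For end minus start the guess was -3.0 kcal/mol, 1.5 kcal/mol too high.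

Next we turn to the geometry. In the arrangement computed, the aromatic ring on C3 faces the ring ligand of Ru6. At the saddle point the hydride lies nearer to carbon than to the metal but still bridges both, and the proton is on the move. At the top C3-H6 measures 1.21 Å, and for C3-H6 at the saddle point the forecast stood at 1.60 Å, 0.39 Å too long. Ru6-H6 is 1.98 Å at the top, and the guess for Ru6-H6 at the saddle, 1.70 Å, proved 0.28 Å too short. At the top N1-H1 measures 1.11 Å, and O5-H1 is 1.44 Å at the top. At the top O5-C3 stands at 1.31 Å, and Ru6-N1 stands at 2.11 Å at the top. At the top the angle Ru6-H6-C3 comes to 149°, and at the top the angle N1-H1-O5 comes to 170°. No bond lengths are given for the start and the end, as too few were checked. A stop on the way, at an ion pair in which only the hydride has moved, is not ruled out by this method, and it would mean a second saddle point.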